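The discussion starts at the reactant end of the path, where only the structures can be read, and the reaction as drawn is `O=C[C:8](C=O)=[S+:9][O-:6].CS[CH:7]=[CH2:3]>>CS[C@@H:7]1[C:8](C=O)(C=O)[S:9][O:6][CH2:3]1`. As drawn, from left to right, this step is a 1,3-dipolar cycloaddition of a sulfine (a thiocarbonyl oxide) to an alkene.

The sulfine is a chain of three atoms: C8, S9 and O6. C8 carries two aldehyde groups and is double-bonded to S9, which bears the formal positive charge. O6, single-bonded to S9, bears the formal negative charge. The alkene has two carbons: C7 carries the methylthio group, and C3 is a methylene end. In the drawn product, one new bond joins C8 to C7 and another joins O6 to C3, so a ring of five atoms closes, made up of C7, C8, S9, O6 and C3. Two bonds form, C8-C7 and O6-C3. C8-S9 drops to a single bond, and so does C7-C3. The formal charges on S9 and O6 are gone from the drawn product, in which C8 holds both aldehyde groups and C7 is a stereocentre bearing the methylthio group. The case treated here is the exo path. The path has a single stage.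

What remains open is how the two new bonds share that path, and how high it climbs. What follows is electronic energy at B3LYP-D3(BJ)/def2-SVP in the gas phase, with each barrier counted from the complex of the two partners, wherever nothing else is named. By bond order is meant the Wiberg bond order in the IAO basis.

The climb is read at two pairs of atoms, C8 with C7 and O6 with C3. 24% of the way along the stretch of the path in which the bonds change, the electronic energy at B3LYP-D3(BJ)/def2-SVP in the gas phase lies 16.9 kcal/mol above the complex of the two partners; C8-C7 measures 2.86 Å (bond order 0.11), O6-C3 measures 2.03 Å (0.33).

Where does the transition state lie? The transition state is reached at 32% of the stretch of the path in which the bonds change. Judged by how far the bond changes have come at the transition state, 32% on average (under 40% early, over 60% late), the transition state is early; the per cent of the stretch says where it lies on the way, which is another measure.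

The calculation places that crest at a barrier of 17.9 kcal/mol at B3LYP-D3(BJ)/def2-SVP in the gas phase, in electronic energy, above the complex of the two partners. Beside it stands a barrier of 28.3 kcal/mol at ωB97M-V/def2-TZVP//B3LYP-D3(BJ)/def2-SVP in the gas phase, in electronic energy, above the complex of the two partners.

Which of the two new bonds has come further at the transition state? At the transition state, C8-C7 is less advanced than O6-C3.

And do the two bonds change together or one after the other? Along the path C8-C7 lags behind O6-C3. O6-C3 is half changed at 33% of the stretch of the path in which the bonds change, and C8-C7 is half changed at 72% of that stretch.

Then the pair to look at is C8 and C7, beside O6 and C3. 98% of the way along the stretch of the path in which the bonds change, the electronic energy at B3LYP-D3(BJ)/def2-SVP in the gas phase lies 13.0 kcal/mol below the complex of the two partners; C8-C7 measures 1.73 Å (bond order 0.85), O6-C3 measures 1.42 Å (0.97).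

The point at 98% of that stretch is not the path's end: its energy stands 9.8 kcal/mol above the minimum at the product end of the path. The step as a whole has a reaction energy of -22.8 kcal/mol at B3LYP-D3(BJ)/def2-SVP in the gas phase, in electronic energy, between the minima at the two ends of the path.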